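`c1coc([C:8](=[O:5])[SiH3:9])n1>>c1coc([C:8][O:5][SiH3:9])n1`

`C1CC([C:8](=[O:5])[SiH3:9])C1>>C1CC([C:8][O:5][SiH3:9])C1`

Each of the two reactions drawn here, read from left to right, is a 1,2-shift of silicon from carbon to oxygen in an acylsilane.

The oxazol-2-yl member and the cyclobutyl member share their reacting atoms: the carbonyl carbon C8, its oxygen O5 and the silicon Si9, which carries three hydrogens. Each reactant is an acylsilane in which C8 holds O5 by a double bond, Si9 by a single bond, and one further group by a single bond. In both reactions the Si9-O5 bond forms, the Si9-C8 bond breaks, and C8-O5 drops to a single bond. The one group that is changed is this further group, and it sits directly on C8, one of the atoms whose bonds change. In the oxazol-2-yl member it is a five-membered ring of three carbons, one nitrogen and one oxygen, attached through the carbon between nitrogen and oxygen. In the cyclobutyl member it is a saturated four-membered carbon ring, attached through one ring carbon. Each product has the silyl group on O5, and C8 is left bonded to two atoms: O5 and the ring carbon of its group.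

Two barriers that lie 1.0 kcal/mol or less apart count as too close to call; the numbers compared are electronic energies in the gas phase; one set of geometries, from B3LYP-D3(BJ)/def2-SVP, serves both levels; either member's barrier starts from the reactant at its lowest located minimum.

For the oxazol-2-yl member the barrier at B3LYP/def2-SVP is 38.4 kcal/mol, for the cyclobutyl member it is 36.0 kcal/mol; between the two lies a gap of 2.4 kcal/mol, the cyclobutyl member being the lower.

The barriers at B3LYP-D3(BJ)/def2-SVP are 39.4 kcal/mol for the oxazol-2-yl member and 37.0 kcal/mol for the cyclobutyl member: the two lie 2.4 kcal/mol apart, and the cyclobutyl member has the lower barrier.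

With the change of level the oxazol-2-yl member's barrier moves by +1.0 kcal/mol and the cyclobutyl member's by +1.0 kcal/mol; the gap, the cyclobutyl member's barrier less the oxazol-2-yl member's, stays at -2.4 kcal/mol: unchanged to the tenth.

For the 98 pairs counted in this class, which 80 reactions make up, 1.6 kcal/mol is the median size of a barrier's move and 0.3 kcal/mol that of a gap's; eight of ten gaps move by 0.5 kcal/mol or less; of the 61 pairs whose gap is called at B3LYP/def2-SVP, the order at B3LYP-D3(BJ)/def2-SVP is the same in 56, the reverse in none and too close to call in 5; the count takes in this pair too.

As for a further pair of this class, carry the gap over from B3LYP/def2-SVP to B3LYP-D3(BJ)/def2-SVP unchanged and allow 0.5 kcal/mol, which covers eight cases of ten; a single barrier is another matter: its median move, 1.6 kcal/mol, is at least twice the gap's, 0.3 kcal/mol; these numbers are on the change of level alone, not on how true either level is.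

This pair's gap moves by 0.0 kcal/mol, within the allowance of 0.5 kcal/mol; and the order stands: the lower barrier is the cyclobutyl member's at B3LYP/def2-SVP and at B3LYP-D3(BJ)/def2-SVP.

How often such an estimate holds was counted on some computed cases of the class; for further cases it may hold less often.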